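Note to self: read the drawing before touching any number. As drawn, the step is `CC(C)/[CH:7]=[S+:1]/[O-:4].CCS[CH:6]=[CH2:3]>>CCS[C@H:6]1[C@H:7](C(C)C)[S:1][O:4][CH2:3]1`. An isopropyl group sits on C7, which is joined to S1, and S1 carries O4. An ethylthio group sits on C6, and C3 is a methylene end. Partner A is `CC(C)/[CH:7]=[S+:1]/[O-:4]`, which bears S1, O4 and C7, and partner B is `[CH2:3]=[CH:6]SCC`, which bears C3 and C6.

As drawn, from left to right, this step is a 1,3-dipolar cycloaddition of a sulfine (a thiocarbonyl oxide) to an alkene. This sulfine has two forms, and this step starts from the one with the larger group on carbon across from the oxygen; its barrier and reaction energy count from that form alone.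

Two bonds form, C7-C6 and O4-C3, so a ring of five atoms closes: C6, C7, S1, O4 and C3. C7-S1 drops to a single bond, and C6-C3 drops to a single bond. Open questions: do the two new bonds close in one go, or does one run ahead of the other? Where between the two ends does the saddle point lie? Which partner gives electrons, and what does it cost to bend each partner into shape?

Geometry comes first. The reacting atoms form a ring of five atoms in an exo transition state. The path runs in one stage, and the optimised saddle point has C7-C6 at 2.24 Å and O4-C3 at 2.07 Å at the transition state. By bond order is meant the Wiberg bond order in the IAO basis, by charge the IAO charge, at B3LYP-D3(BJ)/def2-SVP. Along the path O4-C3 and C7-C6 change together, and O4-C3 and C7-C6 are about equally far along at the transition state. On average the two forming bonds stand at 38% of their change in bond order at the transition state, and this is an early transition state. For the bonds of the old framework, the calculation has a bond order of 1.31 for C7-S1 at the transition state, a bond order of 1.49 for C6-C3 and a bond order of 1.10 for S1-O4.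

Now the direction of electron flow. Partner B has given up 0.09 e of charge at the transition state, and partner A has taken up 0.09 e of charge at the transition state.

Energies from here on. The setting, unless another is named: electronic energy, B3LYP-D3(BJ)/def2-TZVP//B3LYP-D3(BJ)/def2-SVP, the gas phase, with a barrier measured from the separated molecules. On the orbital side, the gap from the HOMO of partner B to the LUMO of partner A at B3LYP-D3(BJ)/def2-SVP, 3.9 eV, is smaller than the gap from the HOMO of partner A to the LUMO of partner B at B3LYP-D3(BJ)/def2-SVP, 6.9 eV.

Then the cost of bending. The electronic distortion energy of partner A at B3LYP-D3(BJ)/def2-SVP in the gas phase, 16.3 kcal/mol, is larger than that of partner B, 8.5 kcal/mol. The 16.3 kcal/mol of electronic energy to distort partner A, the 8.5 kcal/mol of electronic energy to distort partner B and the electronic interaction energy of -15.0 kcal/mol between them add up to the barrier of 9.8 kcal/mol in electronic energy above the separated molecules at B3LYP-D3(BJ)/def2-SVP in the gas phase.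

How high is the step in the setting named above? The calculation gives a 20.0 kcal/mol barrier at B3LYP-D3(BJ)/def2-TZVP//B3LYP-D3(BJ)/def2-SVP in the gas phase, in electronic energy, above the separated molecules.

Where does the step end? It comes out at a reaction energy of -23.5 kcal/mol at B3LYP-D3(BJ)/def2-TZVP//B3LYP-D3(BJ)/def2-SVP in the gas phase, in electronic energy, between the separate, relaxed molecules of the two sides.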